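Which bonds must be made and broken in `C=CC[N+:9](=[CH2:3])[O-:6].CC(=O)N[CH:2]=[CH2:5]>>C=CC[N:9]1[CH2:3][C@H:2](NC(C)=O)[CH2:5][O:6]1`, and what barrier does the step carry? The step drawn here, read from left to right, is a 1,3-dipolar cycloaddition of a nitrone to an alkene. Two bonds have to be made, C3-C2 and O6-C5. Nothing is broken outright: C3-N9 drops to a single bond, and C2-C5 drops to a single bond. The nitrone `C=CC[N+:9](=[CH2:3])[O-:6]` has a formal positive charge on N9, which carries a double bond to the methylene carbon C3, the oxygen O6 with its formal negative charge, and an allyl group. The alkene `CC(=O)N[CH:2]=[CH2:5]` is an acetamide with a vinyl group on its nitrogen: C2 is the inner carbon of the double bond and bears one hydrogen and that nitrogen, while C5 is the terminal methylene carbon. The amide nitrogen keeps its hydrogen and its acetyl group. The allyl group on N9 has a double bond of its own, and that double bond stands unchanged in the product. The new bonds join the nitrone carbon C3 to the substituted alkene carbon C2, and the nitrone oxygen O6 to the terminal carbon C5. At the saddle point the reacting atoms form a ring of five atoms, and the transition state is exo. The product `C=CC[N:9]1[CH2:3][C@H:2](NC(C)=O)[CH2:5][O:6]1` holds a new five-membered ring of N9, C3, C2, C5 and O6. N9 and O6 are neutral in it, N9 bears the allyl group, and C2 is a stereocentre as drawn, bearing the acetamide nitrogen and one hydrogen. Geometries from B3LYP-D3(BJ)/def2-SVP; on them electronic energies in the gas phase, barriers from the separated molecules. This step's barrier reads 10.3 kcal/mol at B3LYP-D3(BJ)/def2-SVP and 14.6 kcal/mol at B3LYP-D3(BJ)/def2-TZVP, a move by +4.3 kcal/mol. That move has a median of +5.5 kcal/mol in its class (299 steps computed alike) and runs from +4.3 kcal/mol to +6.6 kcal/mol in eight of ten: this step lies at the lower edge of that span. The barrier at B3LYP-D3(BJ)/def2-SVP with the class's median added came within 1.2 kcal/mol of the barrier at B3LYP-D3(BJ)/def2-TZVP in eight of ten or more of these steps: allow for as much on a next step of the class. Tried on this step: 15.8 kcal/mol expected, 14.6 kcal/mol found at B3LYP-D3(BJ)/def2-TZVP: off by 1.2 kcal/mol, inside the allowance.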